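Notes to self, starting with what sits at the reacting atoms. The ketene `C[CH:6]=[C:5]=O` has a methyl group and one hydrogen on C6. C5 is the central carbon of the ketene unit, and its only neighbours are C6 and the terminal oxygen. The aldehyde `C[Si](C)(C)OC[CH:7]=[O:8]` has one hydrogen on C7, and its other substituent on C7 is a methylene carbon. That methylene carbon is bonded to an oxygen that carries a trimethylsilyl group, which places the silyl ether oxygen one atom away from C7, with the methylene carbon between them. O8 is the carbonyl oxygen and is bonded to C7 alone. The product as drawn is `C[Si](C)(C)OC[C@@H:7]1[C@@H:6](C)[C:5](=O)[O:8]1`.

The step drawn here, read from left to right, is a [2+2] cycloaddition of a ketene with a carbonyl compound to a beta-lactone.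

Now the bookkeeping, atom by atom. Two bonds form: C6-C7 joins the methyl-bearing ketene carbon to the aldehyde carbon, and C5-O8 joins the central ketene carbon to the aldehyde oxygen. C6-C5 drops to a single bond. C7-O8 drops to a single bond as well. The terminal oxygen on C5 stays double-bonded to it, which makes C5 the carbonyl carbon of the lactone and O8 its ring oxygen.

The product holds a four-membered ring. Going round it from the carbonyl carbon, the atoms are C5, C6, C7 and O8.

Reading the substituents off the product: C6 now carries its methyl group, its hydrogen, C5 and C7. C7 carries its hydrogen, the methylene carbon with the silyl ether, C6 and O8. C6 and C7 are both drawn as stereocentres in the product, and neither reactant has a stereocentre as drawn. The methyl group and the trimethylsilyloxymethyl group come through the step as plain substituents on the ring, with their own bonds unchanged in the drawing.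

Energies are electronic, at B3LYP-D3(BJ)/def2-SVP in the gas phase, counted from the complex of the two partners; how far a bond has come means the share made of its change in Wiberg bond order between the path's two ends. 22.7 kcal/mol is the barrier, -30.5 kcal/mol the reaction energy. The saddle point has C6-C7 at 2.19 Å (bond order 0.35) and C5-O8 at 1.90 Å (bond order 0.35). At the saddle point the two forming bonds have come 35% of their way on the mean; its class, 342 steps computed alike, has a median of 34%, with eight of ten from 29% to 41%: this step lies inside that span. Up to a reaction energy of -30.7 kcal/mol, their median, these steps make up the more downhill half, with saddle points at a median of 32%; the other half at 36%: 4 points apart, the more downhill half the less far along, but step by step the tie is weak (a correlation of +0.33 between reaction energy and progress; under +0.50): in this class the two halves do not part clearly; this step is of the less downhill half. Three classes computed alike, in the order of their median reaction energies, each with that median and with the median of how far the bonds have come at its saddle points: a 1,3-dipolar cycloaddition of a nitrile sulfide to an alkyne, 205 steps: -75.4 kcal/mol, 18%; this step's class, 342 steps: -30.7 kcal/mol, 34%; a four-electron ring opening of a 1-azetine, 284 steps: -6.2 kcal/mol, 46%. On a next step of this step's class allow for 7 points to either side of the class's median: eight of ten or more of its steps lie within that.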